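In `C=[CH:4][C:5](C)(C)[C:8](O)=[O:1]>>C=[CH:4][O:1][C:8](O)=[C:5](C)C`, C4-O1 has to form and C5-C4 has to break. By its class are meant the steps of two public data sets, computed anew, that share its pattern of bonds formed, broken and changed in order between the same elements. What are you looking at on the left? You are looking at a carboxylic acid, an open chain of six carbon atoms in all. C8 is the acid carbon: it bears a hydroxyl group and a double bond to O1, and its one link to the carbon skeleton runs to C5. And what sits on C5? C5 is a quaternary carbon, and its four carbon neighbours are C8, C4 and two methyl groups. C4 carries one hydrogen and a double bond to a terminal methylene, so C4 and that methylene make up a vinyl group.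

Now take the changes one by one. C5-C4 breaks, and the vinyl group leaves C5. C4-O1 forms. C5-C8 rises to a double bond. C8-O1 drops to a single bond. The product, `C=[CH:4][O:1][C:8](O)=[C:5](C)C`, is an isomer of the acid: new in it are the vinyl group on O1 and a carbon-carbon double bond, with the hydroxyl group and O1 on C8 at one end and the two methyl groups on C5 at the other.

Which atoms take part directly? At the saddle point, C4, C5, C8 and O1 form a ring of four atoms. What stays untouched? The hydroxyl group, both methyl groups and the double bond between C4 and its methylene end are there on both sides of the arrow.

Counted from the minimum at the reactant end of the path: electronic energies, gas phase, geometries from B3LYP-D3(BJ)/def2-SVP throughout. Between M06-2X/def2-TZVP and ωB97M-V/def2-TZVP this step's barrier moves by +1.4 kcal/mol: from 94.0 kcal/mol to 95.4 kcal/mol. Of its class 241 steps are computed alike: for them that move has a median of -0.4 kcal/mol, and eight of ten lie between -1.3 kcal/mol and +0.7 kcal/mol: this step lies over the upper end of that span. Between M06-2X/def2-TZVP and ωB97M-V/def2-TZVP the class's median move is small, -0.4 kcal/mol: on a next step of this class computed alike it is the allowance that counts: 1.1 kcal/mol around the barrier at M06-2X/def2-TZVP with the median added, as in eight of ten or more of these steps. For this step the sum is 93.6 kcal/mol and the barrier at ωB97M-V/def2-TZVP 95.4 kcal/mol: 1.8 kcal/mol apart, outside the allowance; with nothing added the two barriers lie 1.4 kcal/mol apart; this step is one of the 241 steps counted.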